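`O=[N+]([O-])/[CH:5]=[CH:3]/[CH:4]=[CH2:2].CO/[CH:1]=[CH:9]/C#N`

Look at the ring of six reacting atoms before anything else: C1, C2, C4, C3, C5 and C9. Four of them come from the nitro-substituted diene `O=[N+]([O-])/[CH:5]=[CH:3]/[CH:4]=[CH2:2]`, where C5 carries the nitro group and C2 is the methylene end. The other two belong to the alkene `CO/[CH:1]=[CH:9]/C#N`, with the methoxy group on C1 and the cyano group on C9. What has to happen for the product `CO[C@H:1]1[CH2:2][CH:4]=[CH:3][C@@H:5]([N+](=O)[O-])[C@@H:9]1C#N` to appear? C2-C1 forms and C5-C9 forms. C2-C4, C3-C5 and C1-C9 each drop to a single bond, while C4-C3 rises to a double bond. The saddle point that the calculation locates has the exo shape.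

Now you ask how high the barrier is, and at once a second question comes up: counted from where, and with which method? One convention must be fixed at the start: barriers are counted from the separated molecules; unless something else is named they are given in electronic energy, in the gas phase, at ωB97M-V/def2-TZVP//B3LYP-D3(BJ)/def2-SVP. With that settled, the saddle point stands at a barrier of 26.3 kcal/mol in electronic energy above the separated molecules at ωB97M-V/def2-TZVP//B3LYP-D3(BJ)/def2-SVP in the gas phase.

Is that the only honest number for this saddle point? Take the starting point of the count. From where else can you begin? For the other starting point the calculation finds a barrier of 32.2 kcal/mol in electronic energy above the complex of the two partners at ωB97M-V/def2-TZVP//B3LYP-D3(BJ)/def2-SVP in the gas phase.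

How far apart do the two zeros lie at the level of the geometry itself? There, counted from the complex of the two partners the barrier in electronic energy at B3LYP-D3(BJ)/def2-SVP in the gas phase is 9.0 kcal/mol higher than counted from the separated molecules. One caution: in a basis of this size each partner borrows the other's basis functions once the two are close, which lowers the complex and the transition state by a few kcal/mol against the separated molecules (basis-set superposition).

What do other methods make of the very same geometries? Side by side, on the geometries optimised at B3LYP-D3(BJ)/def2-SVP, the saddle point's and those of the minima on both sides, the barrier in electronic energy above the separated molecules in the gas phase comes to 19.8 kcal/mol at B3LYP-D3(BJ)/def2-SVP, 17.7 kcal/mol at PBE0-D3(BJ)/def2-SVP, 26.0 kcal/mol at ωB97X-D/6-311+G(d,p) and 26.3 kcal/mol at ωB97M-V/def2-TZVP. You can also read each method against the geometry's own. For one of them, in electronic energy in the gas phase, the change from B3LYP-D3(BJ)/def2-SVP to PBE0-D3(BJ)/def2-SVP//B3LYP-D3(BJ)/def2-SVP lowers the barrier, counted from the separated molecules, by 2.1 kcal/mol. For another, in electronic energy in the gas phase, the change from B3LYP-D3(BJ)/def2-SVP to ωB97X-D/6-311+G(d,p)//B3LYP-D3(BJ)/def2-SVP raises the barrier, counted from the separated molecules, by 6.2 kcal/mol.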